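`C=[CH:2][C:9](C)(O)[NH:7][CH:8]=[O:3]`

Three bonds have to break and one has to form. C8-H8 breaks, C9-C2 breaks, N7-C8 breaks, and C2-H8 forms. The reactant is `C=[CH:2][C:9](C)(O)[NH:7][CH:8]=[O:3]`. C9 carries a methyl group, a hydroxyl group, the vinyl carbon C2 and the nitrogen N7, and N7 carries the formyl carbon C8 with its hydrogen H8 and its oxygen O3. Read the changes through: H8 passes from C8 to C2, the vinyl group departs from C9 as `C=C`, C8 and O3 are set free as `[C-]#[O+]`, and what remains around C9 and N7 is `[H]/[N:7]=[C:9](\C)O`. In the drawn products C9-N7 rises to a double bond and C8-O3 to a triple bond. At the saddle point five of the six named atoms form a ring, and one bond that changes lies outside it.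

One molecule becomes three in one step. What does that cost? Before any figure can be trusted, it has to be clear what the figure is. The convention is this: unless something else is named, an energy here is an electronic energy at B3LYP-D3(BJ)/def2-SVP in the gas phase, and a barrier is counted from the minimum at the reactant end of the path. The saddle point and the minima on both sides were optimised at B3LYP-D3(BJ)/def2-SVP, and every other level is a single point on those geometries.

How high is the barrier at the geometry's own level, and what do the other two levels make of the same structures? The computed answer is that on the geometries optimised at B3LYP-D3(BJ)/def2-SVP, the saddle point's and those of the minima on both sides, the barrier in electronic energy above the minimum at the reactant end of the path in the gas phase comes to 78.8 kcal/mol at B3LYP-D3(BJ)/def2-SVP, 79.2 kcal/mol at B3LYP/def2-SVP and 85.2 kcal/mol at ωB97M-V/def2-TZVP.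

Is the balance between the two ends of the path equally dependent on the level named? At the level of the geometries the step has a 21.8 kcal/mol reaction energy in electronic energy between the minima at the two ends of the path at B3LYP-D3(BJ)/def2-SVP in the gas phase. The next level yields a 19.2 kcal/mol reaction energy in electronic energy between the minima at the two ends of the path at B3LYP/def2-SVP//B3LYP-D3(BJ)/def2-SVP in the gas phase. The third yields a 16.5 kcal/mol reaction energy in electronic energy between the minima at the two ends of the path at ωB97M-V/def2-TZVP//B3LYP-D3(BJ)/def2-SVP in the gas phase.

What remains to be known is the distance of each barrier from the one at the geometry's own level. Taking the levels in the same order, in electronic energy in the gas phase, the change from B3LYP-D3(BJ)/def2-SVP to B3LYP/def2-SVP//B3LYP-D3(BJ)/def2-SVP moves the barrier, counted from the minimum at the reactant end of the path, by 0.4 kcal/mol, which counts as about the same. For the last level, in electronic energy in the gas phase, the change from B3LYP-D3(BJ)/def2-SVP to ωB97M-V/def2-TZVP//B3LYP-D3(BJ)/def2-SVP raises the barrier, counted from the minimum at the reactant end of the path, by 6.4 kcal/mol.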